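In `O=c1o[cH:8][cH:5][cH:3][cH:2]1` the six-membered ring holds a carbonyl carbon and an oxygen atom side by side. C8 is bonded to that ring oxygen, C2 is bonded to the carbonyl carbon, and C3 and C5 lie between them. In `c1cc([CH:1]=[CH2:9])cs1` the vinyl group has two ends: C1 carries the thiophene ring, and C9 is a methylene end.

Joining C2 to C9 and C8 to C1 gives `O=C1O[C@@H:8]2[CH:5]=[CH:3][C@H:2]1[CH2:9][C@@H:1]2c1ccsc1`. Two bonds form, C2-C9 and C8-C1, and the carbonyl carbon and the ring oxygen remain as a bridge between C2 and C8. C3-C5 rises to a double bond, and C2-C3, C5-C8 and C9-C1 drop to single bonds.

The step drawn here, read from left to right, is a Diels-Alder reaction of a 2-pyrone with an alkene.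

What stays open is the height of the saddle point between these molecules. Can one figure say it, and which kind of energy does each figure belong to?

Read every energy as electronic energy at ωB97M-V/def2-TZVP on geometries from B3LYP-D3(BJ)/def2-SVP in the gas phase unless the sentence names something else, and every barrier as measured from the separated molecules. Starting from the bare electronic energy, the calculation finds a 20.4 kcal/mol barrier at ωB97M-V/def2-TZVP//B3LYP-D3(BJ)/def2-SVP in the gas phase, in electronic energy, above the separated molecules.

What happens once the vibrations enter? Zero-point energy is the vibrational energy that a molecule keeps even at absolute zero. With this term included, the saddle point carries a 21.9 kcal/mol barrier at ωB97M-V/def2-TZVP//B3LYP-D3(BJ)/def2-SVP in the gas phase, in electronic energy with zero-point energy, above the separated molecules. Enthalpy brings a 21.1 kcal/mol barrier at ωB97M-V/def2-TZVP//B3LYP-D3(BJ)/def2-SVP in the gas phase, in enthalpy, above the separated molecules.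

How high does the saddle point stand once free energy is the measure? Harmonic vibrations yield a 35.5 kcal/mol barrier at ωB97M-V/def2-TZVP//B3LYP-D3(BJ)/def2-SVP in the gas phase, in free energy (harmonic, 1 atm), above the separated molecules.

Does the treatment of the low modes move that figure? A different treatment of these modes gives a 36.1 kcal/mol barrier at ωB97M-V/def2-TZVP//B3LYP-D3(BJ)/def2-SVP in the gas phase, in free energy (low modes after Grimme, 1 atm), above the separated molecules.

And how does the standard state enter? The harmonic treatment at the other standard state comes to a 33.6 kcal/mol barrier at ωB97M-V/def2-TZVP//B3LYP-D3(BJ)/def2-SVP in the gas phase, in free energy (harmonic, 1 M), above the separated molecules. The low-mode treatment at that state comes to a 34.2 kcal/mol barrier at ωB97M-V/def2-TZVP//B3LYP-D3(BJ)/def2-SVP in the gas phase, in free energy (low modes after Grimme, 1 M), above the separated molecules.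

Where does the step lead?

The path ends with a -16.0 kcal/mol reaction energy at B3LYP-D3(BJ)/def2-SVP in the gas phase, in electronic energy, between the minima at the two ends of the path.

The step delivers a -23.0 kcal/mol reaction energy at ωB97M-V/def2-TZVP//B3LYP-D3(BJ)/def2-SVP in the gas phase, in electronic energy, between the minima at the two ends of the path.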